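Start with the groups at the reacting atoms as drawn: `C[C:8](=[S:9])[O:7][c:1]1cccc(-c2cc(F)cc(F)c2)c1>>C[C:8]([S:9][c:1]1cccc(-c2cc(F)cc(F)c2)c1)=[O:7]`. As drawn, from left to right, this step is a 1,3 shift of an aryl group from oxygen to sulfur in O-aryl thiono compounds.

The reactant is a thiono ester of acetic acid, with no formal charges. C8 bears a methyl group, a double bond to S9 and a single bond to O7. S9 is terminal, with C8 as its one neighbour. O7 has two neighbours, C8 and C1, and C1 is a carbon of a benzene ring. Both ring positions next to C1 carry hydrogen. That ring has one further substituent, meta to C1: a second benzene ring, joined by a single bond between the two rings. The second ring carries two fluorines, each meta to the link between the rings, with one ring hydrogen between them. Along the chain of reacting atoms, S9 is separated from C1 by two atoms, C8 and O7.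

One molecule goes in and one comes out, so reactant and product are isomers. At C1, the bond C1-O7 breaks and the new bond C1-S9 forms. O7-C8 rises to a double bond. C8-S9 drops to a single bond. The product is a thioester of acetic acid: C1 now bears S9, and O7 is a terminal carbonyl oxygen on C8.

Electronic energies in the gas phase, barriers from the reactant at its lowest located minimum; both levels on geometries from B3LYP-D3(BJ)/def2-SVP. From B3LYP-D3(BJ)/def2-SVP to ωB97M-V/def2-TZVP this step's barrier goes from 41.8 kcal/mol to 43.5 kcal/mol: by +1.7 kcal/mol. In its class the 253 steps computed alike have a median move of +1.6 kcal/mol; between +1.0 kcal/mol and +2.2 kcal/mol fall eight of ten moves: this step lies inside that span. For a next step of this class computed alike, add the class's median to its barrier at B3LYP-D3(BJ)/def2-SVP and allow 0.6 kcal/mol either way for the barrier at ωB97M-V/def2-TZVP: in eight of ten cases or more a counted step stayed within the allowance. Taken as it is, this step's barrier at B3LYP-D3(BJ)/def2-SVP misses the one at ωB97M-V/def2-TZVP by 1.7 kcal/mol; the median puts the sum at 43.4 kcal/mol, a distance of 0.1 kcal/mol: within the allowance. This step is itself among the 253 steps counted.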